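`c1ccc([C:8]2=[N:9][C@@H:4](c3ccncc3)[CH2:1]2)cc1`

The one bond that has to break is C1-C4, in `c1ccc([C:8]2=[N:9][C@@H:4](c3ccncc3)[CH2:1]2)cc1>>c1ccc([C:8](/[N:9]=[CH:4]/c2ccncc2)=[CH2:1])cc1`. No new pair of atoms is joined. The remaining changes lie among atoms that are already neighbours: C1-C8 rises to a double bond, N9-C4 rises to a double bond, and C8-N9 drops to a single bond.

As drawn, from left to right, this step is a four-electron ring opening of a 1-azetine.

What sits on these atoms? The reactant is a four-membered ring holding one nitrogen. C1 is a methylene carbon with no substituent. C4 carries one hydrogen and a pyridine ring, joined through the ring carbon opposite the pyridine nitrogen. C8 carries a phenyl ring. Both ends of the breaking bond are therefore different: one bare, one bearing an aromatic ring. On the product side, C1 is the methylene end of a carbon-carbon double bond, C8 keeps its phenyl ring, and N9 links C8 to C4, which keeps its hydrogen and its pyridine ring.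

How far apart must C1 and C4 move to reach the saddle point? The calculation has C1-C4 measuring 1.57 Å at the reactant end of the path and C1-C4 measuring 2.11 Å at the transition state. Does anything interrupt the way across? The path has a single stage.

How much of the bond is gone at that stretch? The charges are IAO charges and the bond orders are of Wiberg's kind, in the IAO basis, at B3LYP-D3(BJ)/def2-SVP. C1-C4 stands at 45% of its change in bond order at the transition state, with a bond order of 0.55 for C1-C4.

What have the three other bonds reached at the same structure? It carries a bond order of 1.28 for C1-C8, a bond order of 1.29 for N9-C4 and a bond order of 1.52 for C8-N9.

Where between reactant and product does this structure lie? The saddle point is central.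

Does the cleavage pull charge onto one of its two ends? For C1, the calculation places a charge of -0.29 e on C1 at the reactant end of the path beside a charge of -0.34 e on C1 at the transition state. For C4, the corresponding pair is a charge of 0.01 e on C4 at the reactant end of the path and a charge of 0.04 e on C4 at the transition state.

How high is the climb to the saddle point, and where does the step finish? For the energies, the level is ωB97M-V/def2-TZVP//B3LYP-D3(BJ)/def2-SVP in the gas phase and the energies are given in electronic energy, unless something else is named; a barrier is counted from the reactant at its lowest located minimum. The climb comes out as a barrier in electronic energy above the reactant at its lowest located minimum at ωB97M-V/def2-TZVP//B3LYP-D3(BJ)/def2-SVP in the gas phase that comes to 32.5 kcal/mol.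

At the far end of the step stands a -1.3 kcal/mol reaction energy in electronic energy between the separate, relaxed molecules of the two sides at ωB97M-V/def2-TZVP//B3LYP-D3(BJ)/def2-SVP in the gas phase.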